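`Br[C:3]#[N+:7][O-:6].CCOC(=O)[C:5]#[CH:8]`

Five atoms make up the ring in which the bonds change: C3, N7 and O6 of one molecule, C5 and C8 of the other. Trust nothing yet and read the drawing itself: `Br[C:3]#[N+:7][O-:6].CCOC(=O)[C:5]#[CH:8]>>CCOC(=O)[c:5]1[c:3](Br)[n:7][o:6][cH:8]1`. As drawn, from left to right, this step is a 1,3-dipolar cycloaddition of a nitrile oxide to an alkyne.

Check the left side atom by atom. In `Br[C:3]#[N+:7][O-:6]`, bromine stands on C3, a triple bond joins C3 to N7, and N7 is bonded to O6, with the formal plus charge on N7 and the formal minus charge on O6. In `CCOC(=O)[C:5]#[CH:8]`, a triple bond joins C5 to C8; the ester group stands on C5 and hydrogen on C8. Now the right side. In `CCOC(=O)[c:5]1[c:3](Br)[n:7][o:6][cH:8]1`, one ring of five atoms runs C5, C3, N7, O6, C8 and back to C5, with bromine still on C3, the ester group still on C5 and hydrogen still on C8. Comparing the two sides, two bonds must form. C3-C5 is a new bond, and O6-C8 is a new bond; each one links the two molecules. C3 stays bonded to N7, N7 to O6 and C5 to C8 on both sides of the arrow, so nothing drawn breaks.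

The drawing stops there: it gives no distance and no energy, and those are what a sceptic has to ask for. Throughout, energies are given in electronic energy at B3LYP-D3(BJ)/def2-SVP in the gas phase and a barrier is counted from the complex of the two partners, unless something else is named. Likewise, bond orders are Wiberg bond orders in the IAO basis. The path has a single stage.

Where on the path does the transition state lie? The transition state comes at 24% of the stretch of the path in which the bonds change. How far have the forming bonds changed at the transition state? At the transition state the two forming bonds stand, on average, at 18% of their change in bond order; under 40% counts as early and over 60% as late, so it is early; the per cent of the stretch measures something else, the place on the way.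

Take the pair C3 and C5, and the pair O6 and C8, and judge them by distance and by bond order. What do C3-C5 and O6-C8 show near the top of the climb? At 26% of the stretch of the path in which the bonds change, the electronic energy at B3LYP-D3(BJ)/def2-SVP in the gas phase is 11.0 kcal/mol above the complex of the two partners, with C3-C5 at 2.30 Å (bond order 0.23), O6-C8 at 2.25 Å (0.23).

How high is the climb itself? The calculation finds an 11.0 kcal/mol barrier in electronic energy above the complex of the two partners at B3LYP-D3(BJ)/def2-SVP in the gas phase. Beside it stands a 13.3 kcal/mol barrier in electronic energy above the complex of the two partners at ωB97M-V/def2-TZVP//B3LYP-D3(BJ)/def2-SVP in the gas phase.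

Further along the path, how do C3-C5 and O6-C8 stand? At 96% of the stretch of the path in which the bonds change, the electronic energy at B3LYP-D3(BJ)/def2-SVP in the gas phase is 68.7 kcal/mol below the complex of the two partners, with C3-C5 at 1.50 Å (bond order 1.14), O6-C8 at 1.45 Å (1.08). Even so, the path goes on beyond the point at 96% of that stretch: the energy there is still 17.8 kcal/mol above the minimum at the product end of the path. The step carries a -86.5 kcal/mol reaction energy in electronic energy between the minima at the two ends of the path at B3LYP-D3(BJ)/def2-SVP in the gas phase.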